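The ether `[CH2:9]=[CH:7][CH2:11][O:5][c:2]1[cH:4][cH:1][c:13](C2CC2)[cH:3][cH:6]1` carries two substituents on its six-membered ring. At C2 sits O5, and O5 bears the allyl group through its methylene carbon C11, with C7 as the central carbon and C9 as the terminal one. The neighbouring ring carbon C4 carries a hydrogen, and C13, across the ring from C2, carries the cyclopropyl group. With labels on the reacting atoms, the ether is `C1CC1[c:13]1[cH:1][cH:4][c:2]([O:5][CH2:11][CH:7]=[CH2:9])[cH:6][cH:3]1`.

The drawn change is `C1CC1[c:13]1[cH:1][cH:4][c:2]([O:5][CH2:11][CH:7]=[CH2:9])[cH:6][cH:3]1>>C1CC1[C:13]1=[CH:1][C@@H:4]([CH2:9][CH:7]=[CH2:11])[C:2](=[O:5])[CH:6]=[CH:3]1`. C4-C9 forms as the new bond and O5-C11 breaks. C2-O5 rises to a double bond, C11-C7 rises to a double bond, and C7-C9 drops to a single bond. C4 ends up bearing its hydrogen and the allyl group, now attached through C9. Both paths change these same bonds, and both pass through a six-membered ring of reacting atoms. The fork lies in the name of that ring: chair on one path, boat on the other. The chair path ends at `[CH2:11]=[CH:7][CH2:9][C@@H:4]1[CH:1]=[C:13](C2CC2)[CH:3]=[CH:6][C:2]1=[O:5]` and the boat path at `[CH2:11]=[CH:7][CH2:9][C@H:4]1[CH:1]=[C:13](C2CC2)C=C[C:2]1=[O:5]`, two drawings of one constitution that are mirror images; the configuration drawn at C4 is arbitrary, as each path gives both enantiomers.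

From the structures alone, one would expect the shape of the six-atom ring to matter. The forecaster reasoned that a chair would stagger the two three-atom halves and would keep their central atoms apart. It argued that a boat would place C7 over C2 and O5, in an eclipsed array with a poorer orbital phase relationship at the central positions. The forecaster thought that the flat ring would constrain the oxygen-bearing half, and it thought that the allyl half would be free to choose its orientation. The forecaster judged that the cyclopropyl group on C13 would do nothing to tell the two shapes apart. The forecaster expected that the chair path would have the lower barrier, and it guessed a size for the gap as well.

Barriers are counted from the reactant at its lowest located minimum; unless something else is named they are given in electronic energy, in the gas phase, at ωB97M-V/def2-TZVP//B3LYP-D3(BJ)/def2-SVP. As to the ranking of the two paths, the blind forecast that the chair path would have the lower barrier holds: the barrier in electronic energy above the reactant at its lowest located minimum at ωB97M-V/def2-TZVP//B3LYP-D3(BJ)/def2-SVP in the gas phase on the boat path, 44.8 kcal/mol, is higher than that on the chair path, 39.9 kcal/mol. The blind forecast of 5.5 kcal/mol for the gap by which the chair path would lie below the other, both barriers taken in electronic energy above the reactant at its lowest located minimum at ωB97M-V/def2-TZVP//B3LYP-D3(BJ)/def2-SVP in the gas phase, came out 0.6 kcal/mol too large, which counts as a hit.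

The two saddle points can now be taken in turn. By bond order is meant the Wiberg bond order in the IAO basis, at B3LYP-D3(BJ)/def2-SVP, and it serves here beside the distances to describe each structure. The chair path reaches its saddle point with C4-C9 at 2.21 Å and O5-C11 at 2.14 Å at the chair transition state. On average the two forming and breaking bonds stand at 54% of their change in bond order, with a synchronicity of 0.71 at the chair transition state. At the chair transition state, O5-C11 is further along than C4-C9.

The boat path invites the same questions. Its saddle point has C4-C9 at 2.29 Å and O5-C11 at 2.22 Å at the boat transition state. On average the two forming and breaking bonds stand at 55% of their change in bond order, with a synchronicity of 0.64 at the boat transition state. O5-C11 is further along than C4-C9 at the boat transition state. As for the position along the reaction coordinate, the transition state is central in both paths.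

With both structures described, the energies return: the chair path is favoured over the boat path, of the paths computed, and the barrier in electronic energy above the reactant at its lowest located minimum at ωB97M-V/def2-TZVP//B3LYP-D3(BJ)/def2-SVP in the gas phase of the boat path lies 4.9 kcal/mol above that of the chair path. For comparison, the barrier in electronic energy above the reactant at its lowest located minimum at B3LYP-D3(BJ)/def2-SVP in the gas phase on the chair path, 34.0 kcal/mol, is lower than that on the boat path, 37.6 kcal/mol. At the far side of the two saddle points stand the two products, and the reaction energy in electronic energy between the separate, relaxed molecules of the two sides at ωB97M-V/def2-TZVP//B3LYP-D3(BJ)/def2-SVP in the gas phase on the chair path, 8.6 kcal/mol, and that on the boat path, 8.6 kcal/mol, are about the same.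

What sets the two transition states apart? On overall progress, the mean share of their change in bond order that the two forming and breaking bonds have made at the chair transition state, 54%, and that at the boat transition state, 55%, are about the same. On the balance between the two bonds, the synchronicity at the chair transition state, 0.71, is larger than that at the boat transition state, 0.64. For the bond that is breaking, O5-C11 at the chair transition state, 2.14 Å, is shorter than that bond at the boat transition state, 2.22 Å. For the bond that is forming, C4-C9 at the chair transition state, 2.21 Å, is shorter than that bond at the boat transition state, 2.29 Å.

Does the C4-C9 distance at the transition state go along with the barrier here?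

In this pair the lower barrier in electronic energy above the reactant at its lowest located minimum at ωB97M-V/def2-TZVP//B3LYP-D3(BJ)/def2-SVP in the gas phase goes with the shorter C4-C9 distance at the transition state.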